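`CC/[CH:9]=[N+:7](/C)[CH2-:6].C[C:8](CC#N)=[CH2:5]`

Begin with the ring of atoms in which the bonds change, and accept nothing that cannot be read from it: C9, N7 and C6 come from one molecule, C5 and C8 from the other, five reacting atoms in all. The step as drawn runs `CC/[CH:9]=[N+:7](/C)[CH2-:6].C[C:8](CC#N)=[CH2:5]>>CC[C@H:9]1[N:7](C)[CH2:6][CH2:5][C@:8]1(C)CC#N`. The step drawn here, read from left to right, is a 1,3-dipolar cycloaddition of an azomethine ylide to an alkene.

Check the drawing atom by atom. In `CC/[CH:9]=[N+:7](/C)[CH2-:6]`, N7 carries the positive charge and a methyl group, C6 carries the negative charge, and C9 is double-bonded to N7 and bears an ethyl group. In `C[C:8](CC#N)=[CH2:5]`, C5 is the methylene end of the double bond, and C8 bears a methyl group and an arm that ends in the cyano group. In `CC[C@H:9]1[N:7](C)[CH2:6][CH2:5][C@:8]1(C)CC#N`, C9, N7, C6, C5 and C8 make up a five-membered ring.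

Two bonds form: C9-C8 and C6-C5. C9-N7 and C8-C5 each drop to a single bond. At the transition state the calculation has the exo form, with the methyl group as the reference. Heights, places and distances are another matter: for those, only the calculation speaks.

For all that comes, unless something else is named, an energy here is an electronic energy at B3LYP-D3(BJ)/def2-SVP in the gas phase and a barrier is counted from the complex of the two partners. For the bonds, charges are IAO charges and bond orders are Wiberg bond orders in the IAO basis.

How far apart are C9 and C8 on the climb, and C6 and C5? Once 26% of the stretch of the path in which the bonds change lies behind, the electronic energy at B3LYP-D3(BJ)/def2-SVP in the gas phase has come to 4.4 kcal/mol above the complex of the two partners; C9-C8 measures 2.62 Å (bond order 0.17), C6-C5 measures 2.52 Å (0.21).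

Where does the transition state lie? The transition state is reached at 34% of the stretch of the path in which the bonds change.

How high is the climb to it? The calculation arrives at a barrier that comes to 4.9 kcal/mol in electronic energy above the complex of the two partners at B3LYP-D3(BJ)/def2-SVP in the gas phase. Beside it stands a barrier that comes to 6.9 kcal/mol in electronic energy above the complex of the two partners at ωB97M-V/def2-TZVP//B3LYP-D3(BJ)/def2-SVP in the gas phase.

Is this transition state early or late, and by what measure? Early or late is judged here by the bond orders: on average the two forming bonds have come 25% of their way at the transition state (early under 40%, late over 60%), which makes it early; the place on the way, in per cent of the stretch, is a second measure. The path has a single stage.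

Back to C9-C8 and C6-C5: what do they measure on the other side of the transition state? Once 99% of the stretch of the path in which the bonds change lies behind, the electronic energy at B3LYP-D3(BJ)/def2-SVP in the gas phase has come to 43.7 kcal/mol below the complex of the two partners; C9-C8 measures 1.72 Å (bond order 0.90), C6-C5 measures 1.59 Å (0.97).

The point at 99% of that stretch is not the path's end: its energy stands 14.0 kcal/mol above the minimum at the product end of the path. The step as a whole has a reaction energy of -57.7 kcal/mol in electronic energy between the minima at the two ends of the path at B3LYP-D3(BJ)/def2-SVP in the gas phase.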